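Look at the reaction as drawn, `[CH2:2]=[O+:7][O-:3].O=C[C:6](Cl)=[CH2:4]>>O=C[C@:6]1(Cl)[O:3][O:7][CH2:2][CH2:4]1`, and start with what sits on the reacting atoms. What does C6 carry? A chlorine and a formyl group, both on that one carbon, and C6 is doubly bonded to C4. And C4? It is a methylene end with two hydrogens and no other group. Now turn to the other partner, a chain of three atoms. C2 is a methylene end as well, doubly bonded to O7. O7 stands in the middle of the chain and bears the formal positive charge. O3 stands at the far end, bears the formal negative charge and carries nothing else.

Which atoms meet? You have two ends on the chain, C2 and O3, and two ends of the double bond, C4 and C6. The labels on the product tell you the pairing. C2 ends up joined to C4, a carbon to a carbon. O3 ends up joined to C6, the carbon with the chlorine and the formyl group. Read that as bonds: C2-C4 forms and O3-C6 forms. C2-O7 drops to a single bond, and C4-C6 drops to a single bond. The link between the two oxygens stays, and the product as drawn has no formal charges left.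

What do you get? The product as drawn holds a ring of five atoms, with the two oxygens side by side. One ring carbon carries the chlorine and the formyl group. The formyl group stands as a side group on both sides of the arrow, with its carbon-oxygen double bond drawn unchanged. The transition state of this step is exo, with the carbonyl of the formyl group s-cis to the reacting C4-C6 double bond.

Each number in a solvent rests on single points at the gas-phase geometries, in electronic energy at B3LYP-D3(BJ)/def2-SVP, and is set against the gas phase; the barrier is counted from the complex of the two partners; up to 0.5 kcal/mol counts as about the same. For this step the calculation gives a barrier of 0.9 kcal/mol in the gas phase. Acetonitrile lowers the barrier by 0.1 kcal/mol in the conductor-like model and lowers it by 0.6 kcal/mol in SMD: the first counts as about the same as in the gas phase. Toluene lowers the barrier by 0.1 kcal/mol in the conductor-like model and lowers it by 0.5 kcal/mol in SMD: both count as about the same as in the gas phase. Between the two solvents in the conductor-like model the barrier does not differ to the tenth of a kcal/mol. By charge is meant the IAO charge. The labelled atoms are C2, O7 and O3 of the three-atom partner and C4 and C6 of the partner with the formyl group: C2-C4 and O3-C6 form, and C2-O7 and C4-C6 each drop to a single bond. Signs aside, the labelled atoms bear about as much charge at the transition state as at the reactant end of the path: within 0.10 e. In every 100 of the 8,461 steps computed alike whose labelled atoms bear about as much charge, signs aside, at the transition state, within 0.10 e, acetonitrile in the conductor-like model lowers the barrier in 54, raises it in 13 and leaves it about the same in 33: this step belongs to the 33 with about the same barrier; in SMD acetonitrile lowers this step's barrier.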